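`O=[c:1]1[o:6][n:5][c:4]([CH2:8]CCc2ccccc2)[o:9]1`

On C4 of `O=[c:1]1[o:6][n:5][c:4]([CH2:8]CCc2ccccc2)[o:9]1` sits a chain of three methylene groups that ends in a phenyl ring, attached through its methylene end, C8. On C1 sits a carbonyl oxygen that carries no label. N5 and O6 bear no substituent: each is bonded only to its two ring neighbours.

What does the ring look like? It has five atoms, in the sequence C1, O6, N5, C4, O9 and back to C1. C1 stands between the two ring oxygens, and the nitrogen N5 is bonded directly to the oxygen O6.

What comes out of this molecule? The products are `O=[C:1]=[O:6]` and `c1ccc(CC[CH2:8][N:5]=[C:4]=[O:9])cc1`.

The step drawn here, read from left to right, is a loss of carbon dioxide from a dioxazolone to an isocyanate (the Lossen type).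

Which ring bonds are lost? N5-O6 breaks, and C1-O9 breaks. The ring opens at these two places and falls into two fragments. One holds C1, O6 and the unlabelled carbonyl oxygen. The other holds N5, C4 and O9, and N5 and C4 stay bonded to each other.

What becomes of the chain? C8-C4 breaks and C8-N5 forms, so the chain passes from carbon to nitrogen. The two further methylene groups and the phenyl ring take part in none of these changes.

What is new in the products? O6-C1 rises to a double bond, and C1 now bears two doubly bonded oxygens. C4-O9 rises to a double bond, and C4 now bears O9 and N5, each by a double bond, with no carbon substituent left on it. N5 now bears C8.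

The geometries come from B3LYP-D3(BJ)/def2-SVP; the barriers, electronic energies in the gas phase, count from the reactant at its lowest located minimum.

At B3LYP-D3(BJ)/def2-SVP this step's barrier is 38.7 kcal/mol, at B3LYP-D3(BJ)/def2-TZVP 35.7 kcal/mol: a move by -3.0 kcal/mol.

Of its class 132 steps are computed alike: for them that move has a median of -3.9 kcal/mol, and eight of ten lie between -4.5 kcal/mol and -3.1 kcal/mol: this step lies over the upper end of that span.

What to allow for on a next step of this class computed alike: 0.8 kcal/mol around the barrier at B3LYP-D3(BJ)/def2-SVP with the class's median added, as in eight of ten or more of these steps.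

Held against this step: the sum, 34.8 kcal/mol, lies 0.9 kcal/mol from the barrier at B3LYP-D3(BJ)/def2-TZVP, 35.7 kcal/mol: outside the allowance. This step's barrier is better taken from ωB97M-V/def2-TZVP, which on the same geometries gives 42.8 kcal/mol.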